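Which bonds have to be made and broken in `O=C(C(F)(F)F)[C:3]1=[CH:2][CH:13]=[CH:10][CH2:11][CH2:7]1.[CH2:9]=[CH2:6]>>O=C(C(F)(F)F)[c:3]1[cH:2][cH:13][cH:10][cH:11][cH:7]1.[CH3:9][CH3:6]`, and what sits at the reacting atoms?

As drawn, from left to right, this step is a transfer of two hydrogens from a dihydroarene to an alkene, drawn as one step.

H11-C9 and H7-C6 are the two bonds to be made; H11-C11 and C7-H7 are the two to be broken. H11 passes from C11 to C9, and H7 passes from C7 to C6.

The dihydroarene `O=C([C:3]1=[CH:2][CH:13]=[CH:10][CH2:11][CH2:7]1)C(F)(F)F` is a six-membered carbon ring carrying a trifluoroacetyl group. That group stands on C3, which a double bond joins to C2, and another ring double bond joins C13 and C10. C11 and C7 are neighbouring ring methylene carbons, each bearing two hydrogens; C7 is bonded to C3, and C11 to C10. The alkene `[CH2:9]=[CH2:6]` is ethene, with C9 and C6 as its two methylene ends, each bearing two hydrogens.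

On the product side stand the ketone `O=C([c:3]1[cH:2][cH:13][cH:10][cH:11][cH:7]1)C(F)(F)F`, in which the trifluoroacetyl group sits on a benzene ring, and ethane, `[CH3:9][CH3:6]`. C9-C6 drops to a single bond. C11-C7 gains double-bond character, as do C11-C10, C7-C3 and C2-C13.

The comparison is of electronic energies in the gas phase; a reaction energy is the difference between the separate, relaxed molecules of the two sides; only the level of the energy changes: the geometries are those of B3LYP-D3(BJ)/def2-SVP. At M06-2X/def2-TZVP this step's reaction energy is -37.9 kcal/mol; at ωB97M-V/def2-TZVP it is -37.4 kcal/mol, a shift of +0.5 kcal/mol. Over 42 counted steps of this class, the median shift is +0.6 kcal/mol and eight of ten fall between +0.4 kcal/mol and +0.8 kcal/mol; this step, one of those counted, lies inside that span. For a further step in this class, its reaction energy at M06-2X/def2-TZVP plus 0.6 kcal/mol stands for the one at ωB97M-V/def2-TZVP; the margin is 0.2 kcal/mol, as far as that span reaches from the median; such a margin covers the move from one level to the other and says nothing of the error left at the second. Worked on this step, -37.9 kcal/mol plus 0.6 kcal/mol makes -37.3 kcal/mol, where ωB97M-V/def2-TZVP gives -37.4 kcal/mol, a gap of 0.1 kcal/mol, inside the margin.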